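I begin with what the forecaster had. It could see the structures, the bonds that change, the level and the medium. It could see none of the calculated numbers. I keep those back for now and read the drawing.

The step is `C[C:4](C)=[CH:8][CH:9]=[O:3].C1CO[CH:6]=[CH:5]C1>>C[C:4]1(C)[CH:8]=[CH:9][O:3][C@H:6]2OCCC[C@@H:5]12`.

As drawn, from left to right, this step is a hetero-Diels-Alder reaction of a heterodiene with an alkene.

Partner A is `C[C:4](C)=[CH:8][CH:9]=[O:3]`, which bears O3, C4, C8 and C9, and partner B is `[CH:5]1=[CH:6]OCCC1`, which bears C5 and C6.

Now the atoms, one at a time. In partner A, C4 carries two methyl groups and is double-bonded to C8. C8 is joined to C9, and C9 is double-bonded to O3. In partner B, C5 and C6 form the double bond of a six-membered ring, and C6 carries the ring oxygen. Two bonds form: C4-C5 and O3-C6. A new six-membered ring closes, and it shares C5 and C6 with the old ring. C4-C8 drops to a single bond. C9-O3 drops to a single bond. C5-C6 drops to a single bond. C8-C9 gains double-bond character. That much I can commit to from the drawing alone.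

Next comes the forecaster's reasoning. The forecaster reasoned that the ring oxygen on C6 would push density onto C5. It reasoned that the carbonyl group would pull density from the conjugated chain and leave C4 electrophilic. The forecaster expected C5 to attack C4 and O3 to close onto C6. It judged that C4-C5 would be the bond driven by charge transfer. It expected O3-C6 to stay considerably longer than C4-C5. The forecaster thought the two methyl groups on C4 would slow the step slightly. It guessed a figure for the barrier on that reasoning. It guessed a length for each forming bond as well. The forecaster concluded that the transition state would be early.

Now I open the calculation, and I take the energy first.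

Unless something else is named, an energy here is an electronic energy at ωB97M-V/def2-TZVP on geometries from B3LYP-D3(BJ)/def2-SVP in the gas phase and a barrier is counted from the separated molecules.

What does it cost to bring the two partners into shape? The electronic distortion energy of partner A at B3LYP-D3(BJ)/def2-SVP in the gas phase, 27.3 kcal/mol, is larger than that of partner B, 14.5 kcal/mol. Against that stands an electronic interaction energy of -18.9 kcal/mol between the two distorted partners at the transition state at B3LYP-D3(BJ)/def2-SVP in the gas phase. The 27.3 kcal/mol of electronic energy to distort partner A, the 14.5 kcal/mol of electronic energy to distort partner B and the electronic interaction energy of -18.9 kcal/mol between them add up to the barrier of 22.9 kcal/mol in electronic energy above the separated molecules at B3LYP-D3(BJ)/def2-SVP in the gas phase.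

Rescored on those geometries, the step comes out with a 28.0 kcal/mol barrier at ωB97M-V/def2-TZVP//B3LYP-D3(BJ)/def2-SVP in the gas phase, in electronic energy, above the separated molecules. The blind forecast of 19.0 kcal/mol for the barrier in electronic energy above the separated molecules at ωB97M-V/def2-TZVP//B3LYP-D3(BJ)/def2-SVP in the gas phase was 9.0 kcal/mol too low.

The other end of the step comes next. From the two molecules to the product, I write down a reaction energy of -30.7 kcal/mol at ωB97M-V/def2-TZVP//B3LYP-D3(BJ)/def2-SVP in the gas phase, in electronic energy, between the separate, relaxed molecules of the two sides.

The orbitals are my next stop. The gap from the HOMO of partner B to the LUMO of partner A at B3LYP-D3(BJ)/def2-SVP, 4.2 eV, is smaller than the gap from the HOMO of partner A to the LUMO of partner B at B3LYP-D3(BJ)/def2-SVP, 7.6 eV. One definition comes before the charges: by bond order is meant the Wiberg bond order in the IAO basis, by charge the IAO charge, at B3LYP-D3(BJ)/def2-SVP. The two partners trade electrons: partner B has given up 0.27 e of charge at the transition state, and partner A has taken up 0.27 e of charge at the transition state.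

I turn to the forming bonds. The optimised saddle point has C4-C5 at 2.06 Å at the transition state. The forecast of 2.20 Å for C4-C5 was 0.14 Å too long, which counts as a hit.

The carbon-oxygen bond is my next item. The same structure has O3-C6 at 2.18 Å. The forecast of 2.65 Å for O3-C6 was 0.47 Å too long.

For scale, I set down C4-C5 at 1.56 Å at the product end of the path and O3-C6 at 1.43 Å.

How far have the bonds come? The saddle point carries a C4-C5 bond order of 0.50 at the transition state and an O3-C6 bond order of 0.26. C4-C5 has covered 52% of the way to its product bond order. O3-C6 has covered 28% of the way to its product bond order. On average the two forming bonds stand at 40% of their change in bond order.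

I check the chain of partner A as well, and I read a C8-C9 bond order of 1.44, a C4-C8 bond order of 1.27 and a C9-O3 bond order of 1.47. In partner B, I read a C5-C6 bond order of 1.31. I also note a synchronicity of 0.71 at the transition state. The path runs in one stage.

The blind forecast that the transition state would be early does not hold: the saddle point is central. The path computed for this step runs through the exo saddle point.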